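Notes to self on this step: `c1csc([C:2]#[N+:5][O-:1])c1.C1CC1[C:3]#[CH:4]>>c1csc(-[c:2]2[n:5][o:1][c:3](C3CC3)[cH:4]2)c1`. Start with what sits on the reacting atoms. C2 carries a thiophene ring directly and is triply bonded to N5, which holds the formal positive charge. O1 hangs on N5 and holds the formal negative charge. On the other molecule, C3 carries a cyclopropyl group, C4 carries one hydrogen, and the two carbons are joined by a triple bond.

The step drawn here, read from left to right, is a 1,3-dipolar cycloaddition of a nitrile oxide to an alkyne. Partner A is `[O-:1][N+:5]#[C:2]c1cccs1`, which bears O1, C2 and N5, and partner B is `[CH:4]#[C:3]C1CC1`, which bears C3 and C4.

Reading the two sides against each other: C2-C4 and O1-C3 are the two bonds that form, and no bond is drawn as breaking. C2-N5 and C4-C3 are triple on the left and part of the new ring on the right, so O1, N5, C2, C4 and C3 end up in one ring. The thiophene ring and the cyclopropyl group keep their drawn form.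

What I need to settle: do the new bonds close in one stage or through an intermediate, and in what sequence? Where on the path does the saddle point lie? Which partner gives electrons, and what does it cost to bend each partner into shape? How high is the barrier, and where does the step end?

The path runs in one stage. In the optimised saddle point the reacting atoms form a ring of five atoms, with C2-C4 at 2.20 Å and O1-C3 at 2.41 Å at the transition state. For scale, the new ring has a C2-C4 distance of 1.43 Å at the product end of the path and an O1-C3 distance of 1.35 Å.

Now the bond orders: the charges are IAO charges and the bond orders are of Wiberg's kind, in the IAO basis, at B3LYP-D3(BJ)/def2-SVP. The new bonds appear as C2-C4 with a bond order of 0.27 at the transition state and O1-C3 with a bond order of 0.17. How far does that take them? C2-C4 has made 22% of its change in bond order and O1-C3 has made 15% of its change in bond order. The two forming bonds have made 18% of their change in bond order on average, and the saddle point is early. As for the sequence, along the path O1-C3 lags behind C2-C4. Among the bonds already present, the saddle point has N5-O1 with a bond order of 1.43 at the transition state, C2-N5 with a bond order of 2.04 and C4-C3 with a bond order of 2.58.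

Which partner gives electrons? Partner B has given up 0.03 e of charge at the transition state, and partner A has taken up 0.03 e of charge at the transition state.

Now the energies: here the level is ωB97M-V/def2-TZVP//B3LYP-D3(BJ)/def2-SVP in the gas phase, energies are told in electronic energy with zero-point energy and a barrier is measured from the separated molecules, save where something else is named. On the orbital side, the gap from the HOMO of partner B to the LUMO of partner A at B3LYP-D3(BJ)/def2-SVP, 5.1 eV, is smaller than the gap from the HOMO of partner A to the LUMO of partner B at B3LYP-D3(BJ)/def2-SVP, 7.2 eV.

What does the bending cost? The electronic distortion energy of partner A at B3LYP-D3(BJ)/def2-SVP in the gas phase, 17.2 kcal/mol, is larger than that of partner B, 5.3 kcal/mol. Against that cost stands an electronic interaction energy of -12.0 kcal/mol between the two distorted partners at the transition state at B3LYP-D3(BJ)/def2-SVP in the gas phase.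

How high is the barrier? The calculation gives a 14.9 kcal/mol barrier in electronic energy with zero-point energy above the separated molecules at ωB97M-V/def2-TZVP//B3LYP-D3(BJ)/def2-SVP in the gas phase.

And where does the step end? The computed end point is a reaction energy of -82.1 kcal/mol in electronic energy with zero-point energy between the separate, relaxed molecules of the two sides at ωB97M-V/def2-TZVP//B3LYP-D3(BJ)/def2-SVP in the gas phase.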